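Question: in `[H]/N=[CH:8]/[O:9]/[CH:7]=[NH+:4]\[C-:3](C)C>>[H]/N=[CH:8]/[C:3](C)(C)[NH:4][CH:7]=[O:9]`, is the carbon that bears the two methyl groups most negative at the transition state, of the three places on the path?

Answer. The reactant `[H]/N=[CH:8]/[O:9]/[CH:7]=[NH+:4]\[C-:3](C)C` is drawn as an open chain: a dimethyl carbanion next to an iminium nitrogen, then a methine carbon, an ether oxygen and a formimidoyl group. The product `[H]/N=[CH:8]/[C:3](C)(C)[NH:4][CH:7]=[O:9]` is drawn as a formamide whose nitrogen is joined to a quaternary carbon that bears the imine group. C3-C8 forms and C8-O9 breaks.

Atom by atom, the IAO charge, at B3LYP-D3(BJ)/def2-SVP, in e at the reactant end of the path, then at the transition state, then at the product end: C3 0.02, -0.09, 0.13; C8 0.22, 0.19, 0.06; O9 -0.31, -0.32, -0.47; C7 -0.13, 0.14, 0.30; N4 -0.11, -0.16, -0.33.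

C3 is the carbon drawn with the formal negative charge, between the two methyl groups and the iminium nitrogen N4, and of the three places it is at the transition state that C3 is most negative: by 0.11 e against the reactant end of the path, by 0.22 e against the product end. C7 is the methine carbon between N4 and the ether oxygen O9, the carbon that is drawn as the formyl carbon of the product; on the way to the transition state C7 has become more positive by 0.27 e: the largest such shift among the labelled atoms.

Bond by bond, the Wiberg order (IAO basis, at B3LYP-D3(BJ)/def2-SVP) at the reactant end of the path, the transition state, the product end: C3-C8 0.01, 0.26, 0.96; C8-O9 1.05, 0.82, 0.02; C3-N4 1.43, 1.10, 0.95; C7-O9 0.96, 1.14, 1.73.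

Over the bonds that form or break (C3-C8 and C8-O9), and not over those that only change their order, the synchronicity at the transition state comes to 0.92; at 1 all of them would have gone through the same share of their change in bond order.

Added up over the changing bonds that end at one atom, the Wiberg orders at the reactant end of the path, at the transition state and at the product end come to: C3 (C3-C8 and C3-N4): 1.44, 1.36, 1.91, at the transition state neither lowest nor highest by as much as 0.10.

Where a labelled atom with two or more changing bonds is more negative at the transition state than at either end of the path, the sum of these bonds' orders is lowest at the transition state, by 0.10 or more against both ends, in 95 of every 100 such atoms in the steps computed for this set as this one was, neither lowest nor highest by that much in 5, and highest in 0; C3 belongs to the 5 in which it is neither.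

For the passage of the formimidoyl carbon C8 from O9 to C3 the calculation finds a barrier of 17.8 kcal/mol in electronic energy above the minimum at the reactant end of the path at ωB97M-V/def2-TZVP//B3LYP-D3(BJ)/def2-SVP in the gas phase.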